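As drawn, the reactant carries a methyl group and an ortho-fluorophenyl group on the two carbons of a ring double bond, and each of these carbons reaches a sulfonyl group through one methylene carbon: `C[C:7]1=[C:6](c2ccccc2F)[CH2:1][S:3](=O)(=O)[CH2:5]1>>C[C:7]([C:6](c1ccccc1F)=[CH2:1])=[CH2:5].O=[S:3]=O`. As drawn, from left to right, this step is a cheletropic loss of sulfur dioxide from a 3-sulfolene to a diene.

The reactant `C[C:7]1=[C:6](c2ccccc2F)[CH2:1][S:3](=O)(=O)[CH2:5]1` is a five-membered ring of four carbons and one sulfur. C6 and C7 are the alkene carbons of the ring: C6 bears the ortho-fluorophenyl group and C7 bears the methyl group. The fluorine stands on the phenyl carbon adjacent to the one bonded to C6. C1 is the methylene carbon bonded to C6, and C5 is the methylene carbon bonded to C7. S3 stands between C1 and C5 and bears two oxygens, each drawn with a double bond to sulfur. The two sides of the ring therefore differ as drawn: the sulfur is linked through C1 to the aryl-bearing carbon and through C5 to the methyl-bearing carbon.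

Two bonds break, C1-S3 and C5-S3, and these are the two bonds that hold the sulfur in the ring. C1-C6 rises to a double bond, C7-C5 rises to a double bond, and C6-C7 drops to a single bond. The sulfur departs with both of its oxygens as `O=S=O`. What is new in the organic product `C[C:7]([C:6](c1ccccc1F)=[CH2:1])=[CH2:5]` is an open chain with two double bonds, each ending in an unsubstituted methylene carbon. The methyl group, the ortho-fluorophenyl group and all the hydrogens stay on the carbons that bear them in the reactant.

Both barriers count from the reactant at its lowest located minimum, at B3LYP-D3(BJ)/def2-SVP, with geometries and harmonic frequencies of that level, as an ideal gas at 298.15 K and 1 atm; in this class one molecule passes through the saddle point. The Gibbs free energy of activation is the electronic barrier plus the changes in zero-point energy and thermal enthalpy, plus the entropy term, which is minus the temperature times the change in entropy. This reaction's barrier: 20.3 kcal/mol in electronic energy, 17.9 kcal/mol in free energy; the correction is -2.4 kcal/mol. One molecule keeps its translation and nearly all its rotation: the entropy term alone comes to -0.7 kcal/mol. Over 488 counted reactions of the class: a median of -2.6 kcal/mol, -3.3 kcal/mol to -1.8 kcal/mol for four in five; here it lies inside that range. Taking 2.6 kcal/mol off the electronic barrier of each of these reactions gave the one in free energy to within 0.8 kcal/mol in at least four cases in five: the margin to keep. 20.3 kcal/mol less 2.6 kcal/mol leaves 17.7 kcal/mol; computed: 17.9 kcal/mol; the gap, 0.2 kcal/mol, lies inside the margin. On the same geometries the more reliable ωB97M-V/def2-TZVP gives this step an electronic barrier of 35.2 kcal/mol.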